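The hydrogen member: `O=c1o[cH:1][c:7](C(F)(F)F)[cH:3][cH:4]1.[CH:8]#[CH:2]>>O=C1O[C@@H:1]2[C:7](C(F)(F)F)=[CH:3][C@H:4]1[CH:8]=[CH:2]2`

The difluoromethyl member: `O=c1o[cH:1][c:7](C(F)(F)F)[cH:3][cH:4]1.FC(F)[C:2]#[CH:8]>>O=C1O[C@H:1]2[C:7](C(F)(F)F)=[CH:3][C@@H:4]1[CH:8]=[C:2]2C(F)F`

The pair shown is made of two reactions of a single class: from left to right as drawn, a Diels-Alder reaction of a 2-pyrone with an alkyne each time.

One change between the two drawings: C2 of the alkyne carries a hydrogen in the hydrogen member and a difluoromethyl group in the difluoromethyl member. Left-hand side, each reaction: two separate molecules, the alkyne and a six-membered pyrone ring. On the pyrone, C1 is bonded to the ring oxygen, C7 bears the trifluoromethyl group, C3 comes next, and C4 is bonded to the carbonyl carbon. Right-hand side, each reaction: one bridged bicyclic molecule. C1 and C4 are its bridgeheads, linked through the ring oxygen and the carbonyl carbon, through C7 and C3, and through C2 and C8.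

Bond changes, the same for both members: C4-C8 forms and C1-C2 forms, one new bond at each end of the alkyne. Drawn with alternating bonds, the pyrone has double bonds at C4-C3 and C7-C1; each drops to a single bond, and C3-C7 rises to a double bond. C8-C2 is a triple bond on the left-hand side and a double bond on the right-hand side. No bond between labelled atoms is gone outright.

Where the changed group sits: on the left-hand side, directly on C2, an alkyne carbon and one of the atoms whose bonds change. On the right-hand side it stands on that same atom, now a ring carbon bonded to C1 and double-bonded to C8.

In the solvent model no structure is relaxed again: reactants and products stand as optimised in the gas phase; both reaction energies are defined alike: the difference between the separate, relaxed molecules of the two sides, with the left-hand side subtracted; lower means further towards the negative; at 1.0 kcal/mol or less apart, two reaction energies are too close to call; the four reaction energies are electronic energies, computed at B3LYP-D3(BJ)/def2-SVP.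

The hydrogen member's reaction energy in the gas phase amounts to -39.7 kcal/mol, the difluoromethyl member's to -43.3 kcal/mol, so that the difluoromethyl member lies 3.6 kcal/mol lower.

In a conductor-like polarizable continuum model of toluene, -38.6 kcal/mol is computed as the reaction energy of the hydrogen member, -42.6 kcal/mol as that of the difluoromethyl member; the difference comes to 4.0 kcal/mol, and the lower value belongs to the difluoromethyl member.

Subtracting the hydrogen member's reaction energy from the difluoromethyl member's gives the energy of a formal exchange: the difluoromethyl member's reaction forwards, the hydrogen member's backwards.

The shifts from the gas phase to the conductor-like model of toluene are +1.1 kcal/mol (the hydrogen member) and +0.7 kcal/mol (the difluoromethyl member); that takes the difference from -3.6 kcal/mol to -4.0 kcal/mol: a change of 0.4 kcal/mol.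

In this class, where 533 pairs of 315 reactions are counted, the median shift of a reaction energy is 1.1 kcal/mol in size, the median change of a difference 0.3 kcal/mol; eight in ten differences change by 0.5 kcal/mol or less; a lower member can be named in the gas phase in 414 pairs: in the conductor-like model of toluene the same member is lower in 395, the other in none, and the call is too close in 19; this pair was itself counted.

For one more pair from the class, the difference in the gas phase is kept as the estimate in the conductor-like model of toluene, with 0.5 kcal/mol either way covering eight cases out of ten; of the 414 ranked pairs the ranking survives in 395; single reaction energies are shifted at least twice as much, 1.1 kcal/mol against 0.3 kcal/mol in the median; what is measured is the change of medium, not the error of the continuum model.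

This pair's own difference changes by 0.4 kcal/mol between the two settings, within the rule's 0.5 kcal/mol; the difluoromethyl member stays the lower member, in the gas phase and in the conductor-like model of toluene.

How often such an estimate holds was counted on some computed cases of the class; for further cases it may hold less often.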